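I start with what is drawn. `C[N-:4][N+:3]#[C:1]C(F)(F)F` is a chain of three atoms. C1 carries a trifluoromethyl group, N3 stands in the middle with a formal plus charge, and N4 carries a methyl group and a formal minus charge. `CC(C)/[CH:8]=[CH:2]/C` has one carbon-carbon double bond, C2-C8. C2 carries a methyl group and one hydrogen. C8 carries an isopropyl group and one hydrogen.

The reacting ends are clear to me. The chain ends in C1 and N4, and the double bond ends in C2 and C8. Each end of the chain has to find one end of the double bond, and I count two ways to pair them.

I write the first pairing down as path 1: `C[N-:4][N+:3]#[C:1]C(F)(F)F.CC(C)/[CH:8]=[CH:2]/C>>CC(C)[C@H:8]1[N:4](C)[N:3]=[C:1](C(F)(F)F)[C@@H:2]1C`. Here C1-C2 forms and N4-C8 forms. The carbon with the isopropyl group ends up bonded to N4.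

The second pairing is path 2: `C[N-:4][N+:3]#[C:1]C(F)(F)F.CC(C)/[CH:8]=[CH:2]/C>>CC(C)[C@@H:8]1[C:1](C(F)(F)F)=[N:3][N:4](C)[C@H:2]1C`. Here C1-C8 forms and N4-C2 forms. The carbon with the methyl group ends up bonded to N4.

Each product is a ring of five atoms: C1, N3, N4 and the two old alkene carbons. In both drawings C2-C8 drops to a single bond. C1-N3 is drawn triple in the chain and double in the ring. The two products differ in which group stands next to N4.

That is the fork, and I fix my questions now. How far have the new bonds come at each transition state? How high is each barrier? Does either pairing stand apart? What differs between the two transition states?

I take the bonds in turn, and I settle the terms for them. Charges are IAO charges and bond orders are Wiberg bond orders in the IAO basis, at B3LYP-D3(BJ)/def2-SVP.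

Path 1 comes now. C1-C2 has made 24% of its change in bond order at the transition state of path 1, and N4-C8 has made 16% of its change in bond order.

Path 2 gets the same treatment. C1-C8 has made 26% of its change in bond order at the transition state of path 2, and N4-C2 has made 15% of its change in bond order.

Next I need heights. The setting, unless another is named: electronic energy, ωB97M-V/def2-TZVP//B3LYP-D3(BJ)/def2-SVP, the gas phase, with a barrier measured from the separated molecules.

Both paths leave from the same two molecules, and I set them side by side. The barrier in electronic energy above the separated molecules at ωB97M-V/def2-TZVP//B3LYP-D3(BJ)/def2-SVP in the gas phase on path 1, 6.9 kcal/mol, and that on path 2, 6.4 kcal/mol, are about the same.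

How wide is the gap? The barrier in electronic energy above the separated molecules at ωB97M-V/def2-TZVP//B3LYP-D3(BJ)/def2-SVP in the gas phase of path 2 and that of path 1 lie 0.5 kcal/mol apart, which counts as about the same.

Can I name one path here? Path 2 and path 1 lie too close to name a winner.

I move on to the transition states themselves. Where do they stand along their paths? The transition state is early in both paths.

Now I look at the two alkene carbons, which swap partners between the paths. Path 1 shows C2 with a charge of -0.14 e at the transition state of path 1 and C8 with a charge of -0.11 e. Path 2 shows C8 with a charge of -0.14 e at the transition state of path 2 and C2 with a charge of -0.10 e.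

What about the two ends of the chain? The two paths are about the same in the charge on C1 and the charge on N4, all at the transition state.

I turn to the two ring products. The reaction energy in electronic energy between the separate, relaxed molecules of the two sides at ωB97M-V/def2-TZVP//B3LYP-D3(BJ)/def2-SVP in the gas phase on path 1, -75.0 kcal/mol, and that on path 2, -74.7 kcal/mol, are about the same.

Another pair of barriers remains, and I set it down here. The barrier in electronic energy above the separated molecules at B3LYP-D3(BJ)/def2-SVP in the gas phase on path 1, 1.2 kcal/mol, and that on path 2, 1.0 kcal/mol, are about the same.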